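Exam question: how high is the barrier of this step, and by how much does that number differ between the levels of theory applied to its saddle point?

Read off the drawing `C[C:3]1=[C:6](C#N)[C@H:4]2[CH2:8][CH2:5][C@@H:7]1[C:1](C#N)=[CH:10]2>>C[c:3]1[cH:7][c:1](C#N)[cH:10][cH:4][c:6]1C#N.[CH2:5]=[CH2:8]`, the two bridgehead carbons C4 and C7 each carry one hydrogen and are joined by three bridges of two carbons each. One bridge is saturated: the two methylene groups C8 and C5. Next to C4 stand C6, which bears a cyano group, and C10, which bears a hydrogen. Next to C7 stand C3, which bears a methyl group, and C1, which bears the second cyano group.

Two bonds must break, C4-C8 and C7-C5. The methylene carbons leave as ethene, `[CH2:5]=[CH2:8]`. C5-C8 rises to a double bond. The six-membered ring of C3, C6, C4, C10, C1 and C7 remains as the ring of the arene `Cc1cc(C#N)ccc1C#N`. As drawn, from left to right, this step is a retro-Diels-Alder loss of an alkene from a bicyclooctadiene to an arene.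

The saddle point and the minima on both sides were optimised at B3LYP-D3(BJ)/def2-SVP, and the other levels are single points on those geometries. Two questions are open: how high is the barrier at the level of the geometries, and what do the single points give?

Unless something else is named, barriers are counted from the reactant at its lowest located minimum and given in electronic energy, in the gas phase, at B3LYP-D3(BJ)/def2-SVP. For this loss of ethene, the calculation finds a 31.7 kcal/mol barrier in electronic energy above the reactant at its lowest located minimum at B3LYP-D3(BJ)/def2-SVP in the gas phase. The two sides of the step are separated by a 5.2 kcal/mol reaction energy in electronic energy between the separate, relaxed molecules of the two sides at B3LYP-D3(BJ)/def2-SVP in the gas phase.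

What does the next level give? The single point at B3LYP/def2-SVP yields a 33.0 kcal/mol barrier in electronic energy above the reactant at its lowest located minimum at B3LYP/def2-SVP//B3LYP-D3(BJ)/def2-SVP in the gas phase. Set against B3LYP-D3(BJ)/def2-SVP, B3LYP/def2-SVP//B3LYP-D3(BJ)/def2-SVP raises the barrier, counted from the reactant at its lowest located minimum, by 1.3 kcal/mol; both barriers are in electronic energy in the gas phase. For the two sides of the step, the result is a -2.2 kcal/mol reaction energy in electronic energy between the separate, relaxed molecules of the two sides at B3LYP/def2-SVP//B3LYP-D3(BJ)/def2-SVP in the gas phase.

And the remaining level, M06-2X/6-311+G(d,p)? Its single point yields a 35.1 kcal/mol barrier in electronic energy above the reactant at its lowest located minimum at M06-2X/6-311+G(d,p)//B3LYP-D3(BJ)/def2-SVP in the gas phase. Set against B3LYP-D3(BJ)/def2-SVP, M06-2X/6-311+G(d,p)//B3LYP-D3(BJ)/def2-SVP raises the barrier, counted from the reactant at its lowest located minimum, by 3.4 kcal/mol; both barriers are in electronic energy in the gas phase. The two sides of the step are here separated by a 7.3 kcal/mol reaction energy in electronic energy between the separate, relaxed molecules of the two sides at M06-2X/6-311+G(d,p)//B3LYP-D3(BJ)/def2-SVP in the gas phase.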